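The hydroxyl group of `[CH:2]#[C:1][CH2:8][CH2:5][OH:9]` stands on C5, and the methylene carbon C8 is bonded to C5 on one side and to the inner alkyne carbon C1 on the other. C2 is the terminal carbon of the triple bond. The hydroxyl hydrogen H9 is bonded to O9. The products as drawn are `[CH:1]1=[CH:2][CH2:8]1` and `[CH2:5]=[O:9]`. In `[CH:1]1=[CH:2][CH2:8]1`, the atoms C1, C2 and C8 close a ring of three atoms, and C1 now carries the former H9. In `[CH2:5]=[O:9]`, O9 and C5 remain as a carbonyl group.

Reading across the reaction, two bonds form, C1-H9 and C8-C2, and two break, O9-H9 and C5-C8. O9-C5 rises to a double bond, and C1-C2, drawn triple in the reactant, is drawn double in the product. All of this belongs to one step. Its saddle point and the minima on both sides were optimised at B3LYP-D3(BJ)/def2-SVP in the gas phase, and at the saddle point the reacting atoms form a ring of six atoms. The other two levels, B3LYP/def2-SVP and ωB97M-V/def2-TZVP, are single points on those geometries.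

How high is the barrier of this step at each level? How far does the number differ from one level to another? What follows is electronic energy at B3LYP-D3(BJ)/def2-SVP in the gas phase wherever nothing else is named, with each barrier counted from the minimum at the reactant end of the path.

Take first the level with the basis set of the optimisation: going from B3LYP-D3(BJ)/def2-SVP to B3LYP/def2-SVP//B3LYP-D3(BJ)/def2-SVP, in electronic energy in the gas phase, moves the barrier, counted from the minimum at the reactant end of the path, by 0.3 kcal/mol, which counts as about the same. For the remaining level, going from B3LYP-D3(BJ)/def2-SVP to ωB97M-V/def2-TZVP//B3LYP-D3(BJ)/def2-SVP, in electronic energy in the gas phase, raises the barrier, counted from the minimum at the reactant end of the path, by 7.8 kcal/mol.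

Now the barriers themselves. On the geometries optimised at B3LYP-D3(BJ)/def2-SVP, the saddle point's and those of the minima on both sides, the barrier in electronic energy above the minimum at the reactant end of the path in the gas phase comes to 78.9 kcal/mol at B3LYP-D3(BJ)/def2-SVP, 79.2 kcal/mol at B3LYP/def2-SVP and 86.7 kcal/mol at ωB97M-V/def2-TZVP.

The reaction energies for the change from `C#CCCO` to the two products come in the same order of levels. The calculation gives a 34.5 kcal/mol reaction energy in electronic energy between the minima at the two ends of the path at B3LYP-D3(BJ)/def2-SVP in the gas phase. Next comes a 33.1 kcal/mol reaction energy in electronic energy between the minima at the two ends of the path at B3LYP/def2-SVP//B3LYP-D3(BJ)/def2-SVP in the gas phase. The last entry is a 37.6 kcal/mol reaction energy in electronic energy between the minima at the two ends of the path at ωB97M-V/def2-TZVP//B3LYP-D3(BJ)/def2-SVP in the gas phase.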